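At the reactant end of the path stand two molecules. One is `[C:1](#[C:2]c1ccoc1)[CH2:4][B:9]1OCCO1`: a furan ring joined to the alkyne carbon C2, which is triple-bonded to C1. C1 carries the methylene carbon C4, and C4 carries the boron atom B9, held in a five-membered ring with two oxygens. The other is the aldehyde `C[CH:5]=[O:6]`, with its carbonyl carbon C5 and its oxygen O6. The step as drawn, with these labels, is `c1cc([C:2]#[C:1][CH2:4][B:9]2OCCO2)co1.C[CH:5]=[O:6]>>C[C@H:5]([C:2](c1ccoc1)=[C:1]=[CH2:4])[O:6][B:9]1OCCO1`.

The step drawn here, read from left to right, is a propargylboration of an aldehyde, in which the far end of the triple bond takes the carbonyl carbon over a ring of six.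

Reading across the arrow, two new bonds form: C2-C5, which joins the aldehyde carbon to the alkyne carbon bearing the furan ring, and B9-O6, which puts boron on the aldehyde oxygen. One bond breaks: C4-B9. Boron thus moves from carbon to oxygen. O6-C5 drops to a single bond, C1-C2 drops to a double bond and C1-C4 rises to a double bond, so C2, C1 and C4 stand in a row as an allene, with the furan ring on C2 and a methylene end at C4. C5 ends up carrying a methyl group, a hydrogen, O6 and C2. Follow the atoms round and C2, C1, C4, B9, O6 and C5 make the ring of six.

What a chemist wants from the calculation is how these changes are spaced along the path and how high the climb is. Here the level is B3LYP-D3(BJ)/def2-SVP in the gas phase, energies are told in electronic energy and a barrier is measured from the complex of the two partners, save where something else is named. The charges are IAO charges and the bond orders are of Wiberg's kind, in the IAO basis.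

In the calculation, keep an eye on C2-C5, B9-O6 and C4-B9: the point at 2% of the stretch of the path in which the bonds change has an electronic energy at B3LYP-D3(BJ)/def2-SVP in the gas phase of 4.7 kcal/mol above the complex of the two partners, with 2.99 Å for C2-C5 (bond order 0.01), 2.20 Å for B9-O6 (0.17), 1.60 Å for C4-B9 (0.91).

Where on the way does the transition state lie? The transition state comes at 64% of the stretch of the path in which the bonds change. Is this saddle point early or late, going by the bonds? Judged by how far the bond changes have come at the transition state, 45% on average (under 40% early, over 60% late), the transition state is central; the per cent of the stretch says where it lies on the way, which is another measure.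

How high is the climb to it? The climb comes out as a 13.8 kcal/mol barrier in electronic energy above the complex of the two partners at B3LYP-D3(BJ)/def2-SVP in the gas phase. Beside it stands a 15.7 kcal/mol barrier in electronic energy above the complex of the two partners at ωB97M-V/def2-TZVP//B3LYP-D3(BJ)/def2-SVP in the gas phase.

Do B9-O6, C2-C5 and C4-B9 change together or one after the other? Along the path C2-C5 lags behind B9-O6, and along the path C4-B9 lags behind B9-O6. Along the path C2-C5 and C4-B9 change together. Along the path the bonds change in one stage.

At what place on the path is each of the three bonds midway? B9-O6 is half changed at 41% of the stretch of the path in which the bonds change; C2-C5 is half changed at 71% of that stretch; C4-B9 is half changed at 72% of that stretch.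

Read C2-C5, B9-O6 and C4-B9 once more: the point at 98% of the stretch of the path in which the bonds change has an electronic energy at B3LYP-D3(BJ)/def2-SVP in the gas phase of 12.2 kcal/mol below the complex of the two partners, with 1.57 Å for C2-C5 (bond order 0.90), 1.37 Å for B9-O6 (1.11), 2.42 Å for C4-B9 (0.09).

The path goes on beyond the point at 98% of that stretch: the energy there is still 18.0 kcal/mol above the minimum at the product end of the path. Over the whole step the calculation gives a reaction energy of -30.2 kcal/mol in electronic energy between the minima at the two ends of the path at B3LYP-D3(BJ)/def2-SVP in the gas phase.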